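`C[C-:5]=[N+:8]=[CH:7][N:6](O)[CH3:4]`

I start with the bonds. C4-C5 forms. C4-N6 breaks. That is a methyl group leaving nitrogen and landing on carbon, all inside one molecule.

Let me read the reactant, `C[C-:5]=[N+:8]=[CH:7][N:6](O)[CH3:4]`. C4 is the methyl carbon on N6. N6 also bears a hydroxyl group and is bonded to C7. C7 is drawn with a double bond to N8, which carries the formal positive charge. N8 is drawn with a double bond to C5, which carries the formal negative charge and a methyl group of its own. The chain runs N6, C7, N8, C5, and C4 hangs on one end of it.

Now the product, `C[C:5](=[N:8]/[CH:7]=[N:6]/O)[CH3:4]`. C5 has two methyl groups and no formal charge. N8 has none either. C7-N6 rises to a double bond. C7-N8 drops to a single bond. The hydroxyl group stays on N6 throughout. I commit to that: one methyl shift from N6 to C5, and the drawn multiple bonds rearrange along the chain between them.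

What is open? How high is the saddle point for this shift? How much energy separates the two minima? And how far does each number depend on the level chosen?

I need a convention before any energy: the level is B3LYP-D3(BJ)/def2-SVP in the gas phase and the energies are given in electronic energy, unless something else is named; a barrier is counted from the minimum at the reactant end of the path. The geometry's own level comes out with a barrier of 46.6 kcal/mol in electronic energy above the minimum at the reactant end of the path at B3LYP-D3(BJ)/def2-SVP in the gas phase. Between the two ends I find a reaction energy in electronic energy between the minima at the two ends of the path at B3LYP-D3(BJ)/def2-SVP in the gas phase that comes to -46.0 kcal/mol.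

Next I keep the basis set and take the level that lacks the dispersion term. The single points yield a barrier of 47.7 kcal/mol in electronic energy above the minimum at the reactant end of the path at B3LYP/def2-SVP//B3LYP-D3(BJ)/def2-SVP in the gas phase. As for the shift, in electronic energy in the gas phase, the change from B3LYP-D3(BJ)/def2-SVP to B3LYP/def2-SVP//B3LYP-D3(BJ)/def2-SVP raises the barrier, counted from the minimum at the reactant end of the path, by 1.1 kcal/mol. For the two minima this gives a reaction energy in electronic energy between the minima at the two ends of the path at B3LYP/def2-SVP//B3LYP-D3(BJ)/def2-SVP in the gas phase that comes to -45.4 kcal/mol.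

Now I turn to the other basis set. I note a barrier of 50.2 kcal/mol in electronic energy above the minimum at the reactant end of the path at M06-2X/def2-TZVP//B3LYP-D3(BJ)/def2-SVP in the gas phase. In electronic energy in the gas phase, the change from B3LYP-D3(BJ)/def2-SVP to M06-2X/def2-TZVP//B3LYP-D3(BJ)/def2-SVP raises the barrier, counted from the minimum at the reactant end of the path, by 3.6 kcal/mol. Alongside stands a reaction energy in electronic energy between the minima at the two ends of the path at M06-2X/def2-TZVP//B3LYP-D3(BJ)/def2-SVP in the gas phase that comes to -48.5 kcal/mol.

One level remains. Its single points return a barrier of 47.7 kcal/mol in electronic energy above the minimum at the reactant end of the path at ωB97M-V/def2-TZVP//B3LYP-D3(BJ)/def2-SVP in the gas phase. In electronic energy in the gas phase, the change from B3LYP-D3(BJ)/def2-SVP to ωB97M-V/def2-TZVP//B3LYP-D3(BJ)/def2-SVP raises the barrier, counted from the minimum at the reactant end of the path, by 1.1 kcal/mol. The two ends of the path are then separated by a reaction energy in electronic energy between the minima at the two ends of the path at ωB97M-V/def2-TZVP//B3LYP-D3(BJ)/def2-SVP in the gas phase that comes to -50.7 kcal/mol.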